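Start with the left side of `COC(=O)[c:3]1c(=O)o[cH:1][cH:2][cH:7]1.C1[CH:9]=[CH:8]1>>COC(=O)[C@@:3]12C(=O)O[C@@H:1]([CH:2]=[CH:7]1)[C@H:8]1C[C@@H:9]21`: the ester group sits on C3, beside the ring carbonyl carbon, and the ring oxygen sits on C1, which also carries one hydrogen. The step drawn here, read from left to right, is a Diels-Alder reaction of a 2-pyrone with an alkene. The pyrone `COC(=O)[c:3]1[cH:7][cH:2][cH:1]oc1=O` is a six-membered ring of five carbons and one oxygen. The alkene `[CH:8]1=[CH:9]C1` is cyclopropene, a three-membered carbon ring. Its double bond is C9-C8, each end carrying one hydrogen, and the third ring atom is a methylene carbon. On the product side, in `COC(=O)[C@:3]12[CH:7]=[CH:2][C@H:1](OC1=O)[C@H:8]1C[C@H:9]12`, two bonds are new: C3-C9 forms and C1-C8 forms. C3 now carries four carbons: the ester carbon, the ring carbonyl carbon, C7 and C9. The pyrone as drawn has its double bonds at C3-C7 and C2-C1: C3-C7 drops to a single bond, C2-C1 drops to a single bond, and C7-C2 rises to a double bond. C9-C8 drops to a single bond. C3 and C1 are now bridgeheads linked by three two-atom bridges: the ring carbonyl carbon with the ring oxygen, C7 with C2, and C9 with C8. The energies are electronic, in the gas phase; both levels are run on one set of geometries, from B3LYP-D3(BJ)/def2-SVP; each reaction energy is taken between the separate, relaxed molecules of the two sides. The reaction energy of this step is -51.0 kcal/mol at M06-2X/def2-TZVP, -55.8 kcal/mol at ωB97M-V/def2-TZVP: the reaction energy shifts by -4.8 kcal/mol. For this class (317 counted steps), the same change of level shifts the reaction energy by -4.1 kcal/mol in the median, by -4.7 kcal/mol to -3.5 kcal/mol in eight of ten; this step, one of those counted, lies under that span. For a further step of this class, the reaction energy at ωB97M-V/def2-TZVP is estimated as the one at M06-2X/def2-TZVP less 4.1 kcal/mol; the margin is 0.6 kcal/mol, that span's farthest reach from its median; it is the shift's spread that the margin measures: how near either level comes to the true value is another matter. For this step the rule yields -51.0 kcal/mol less 4.1 kcal/mol, that is -55.1 kcal/mol, against -55.8 kcal/mol at ωB97M-V/def2-TZVP, 0.7 kcal/mol away, outside the margin.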